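`C[C@H](OC(F)(F)F)[CH:2]=[O+:5][BH3-:3]`

Which groups sit at the reacting atoms? C2 carries one hydrogen of its own and is bonded to a stereogenic carbon that bears a methyl group, a hydrogen and a trifluoromethoxy group. O5 is double-bonded to C2, carries a formal positive charge and is bonded to B3. B3 carries a formal negative charge and three hydrogens, H3 among them. The reaction as drawn is `C[C@H](OC(F)(F)F)[CH:2]=[O+:5][BH3-:3]>>C[C@H](OC(F)(F)F)[CH2:2][O:5][BH2:3]`.

As drawn, from left to right, this step is a hydride shift from boron to carbon in the Lewis adduct of a borane and a carbonyl compound.

What is each molecule? The reactant `[BH3-][O+]=C[C@H](C)OC(F)(F)F` is an aldehyde whose carbonyl oxygen is bonded to borane. The product `BOC[C@H](C)OC(F)(F)F` is a neutral alkoxyborane.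

Which bonds differ between the two sides? H3-C2 is the new bond on the product side, and B3-H3 is gone. C2-O5 drops to a single bond.

What sits at the reacting atoms on the product side? C2 is a methylene carbon, with the former H3 and its own hydrogen as its two hydrogens, and it is bonded to O5 and the stereogenic carbon. O5 stands between C2 and B3 with a single bond to each. B3 holds two hydrogens.

Electronic energies in the gas phase are used throughout; a reaction energy is the difference between the reactant and the product, each at its lowest located minimum; the geometries come from B3LYP-D3(BJ)/def2-SVP and stay the same at both levels.

This step's reaction energy is -43.6 kcal/mol at B3LYP-D3(BJ)/def2-SVP and -42.2 kcal/mol at B3LYP-D3(BJ)/def2-TZVP; the shift is +1.4 kcal/mol.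

Within the class, over 253 counted steps, the same change of level shifts the reaction energy by +1.1 kcal/mol in the median, by +0.3 kcal/mol to +1.5 kcal/mol in eight of ten; this step is among those counted and lies inside that span.

With a further step of this class in hand, the estimate of the reaction energy at B3LYP-D3(BJ)/def2-TZVP is the value at B3LYP-D3(BJ)/def2-SVP plus 1.1 kcal/mol, allowing 0.8 kcal/mol, that span's farthest reach from its median; it is the shift's spread that the margin measures: how near either level comes to the true value is another matter.

Worked on this step, -43.6 kcal/mol plus 1.1 kcal/mol makes -42.5 kcal/mol, where B3LYP-D3(BJ)/def2-TZVP gives -42.2 kcal/mol, a gap of 0.3 kcal/mol, inside the margin.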